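`COc1ccccc1[C:2]1=[CH:3][CH:1]=[CH:9][C@H:6]1[SiH3:7]`

The silyl group Si7 stands on C6, the saturated carbon of the ring in `COc1ccccc1[C:2]1=[CH:3][CH:1]=[CH:9][C@H:6]1[SiH3:7]`, and C6 carries one hydrogen besides. On one side C6 is bonded to C2, which bears the ortho-methoxyphenyl group; on the other side it is bonded to C9, which bears a hydrogen and no other group. C3 and C1, the remaining ring carbons, carry one hydrogen each. The methoxy group stands on the benzene ring, at the carbon adjacent to the one joined to C2. The ring itself is a cyclopentadiene: five carbons, two double bonds and one saturated position. As drawn, then, the aryl group stands on a doubly bonded ring carbon directly beside the carbon that holds the silicon.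

In this step one bond breaks and one forms: Si7-C6 breaks and Si7-C9 forms, so the silyl group passes from C6 to C9, the neighbour of C6 that bears no aryl group. The double bonds of the ring move in the same step. C6-C2 rises to a double bond and C1-C3 rises to a double bond, while C9-C1 and C3-C2 each drop to a single bond.

The product, `COc1ccccc1[C:2]1=[CH:6][C@H:9]([SiH3:7])[CH:1]=[CH:3]1`, is again a cyclopentadiene with the same five ring carbons, and no bond of the ring is made or broken. C9 is now the saturated carbon and holds the silyl group and its own hydrogen. C6 keeps its hydrogen and is now doubly bonded to C2. The ortho-methoxyphenyl group stays on C2, and C6 now stands between C2 and the carbon that holds the silicon. C3 and C1 keep their hydrogens and are joined by a double bond.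

A card of this reaction's class is counted over 43 reactions that we have computed ourselves, each with a path that joins its two ends; each is, as drawn, a [1,5]-sigmatropic shift of a silyl group around a cyclopentadiene ring; all of them are computed here along the path that moves the silyl group from the saturated ring carbon to the neighbouring ring carbon on the side away from the ring's other group, and start from a 5-(dimethylsilyl)cyclopentadiene with a group at position 1, a 5-silylcyclopentadiene with a group at position 1 or a 5-(trimethylsilyl)cyclopentadiene with a group at position 1; of this reaction the same holds, and the card was counted without it. A barrier counts from the minimum at the reactant end of the path; all energies are electronic, at ωB97M-V/def2-TZVP//B3LYP-D3(BJ)/def2-SVP in the gas phase. Eight of ten barriers of the card lie between 12.3 kcal/mol and 14.3 kcal/mol; the median, 12.8 kcal/mol, is the estimate for this reaction. With each member left out in turn, the median of the others misses its barrier by 0.7 kcal/mol on the mean and comes within two kcal/mol for 91% of them. Calculated, this reaction's barrier is 12.5 kcal/mol. Against the card's middle eight tenths this barrier lies inside the span. The estimate is 0.3 kcal/mol too high; this miss is smaller than the card's mean error, 0.7 kcal/mol. At the saddle point, Si7-C9 measures 2.14 Å to 2.20 Å in eight of ten of the card's reactions; the estimate, their median, is 2.15 Å, the calculated length 2.15 Å, 0.00 Å apart; Si7-C6 measures 2.14 Å to 2.19 Å in eight of ten of the card's reactions; the estimate, their median, is 2.16 Å, the calculated length 2.14 Å, 0.02 Å apart. The saddle point is central, judged by how far the bond changes have come.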